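`CCC(=O)[N-:6][N+:8](C)=[CH2:1].C[C:4]#[C:2]CO`

The bonds to be made are C1-C4 and N6-C2, and the reaction as drawn is `CCC(=O)[N-:6][N+:8](C)=[CH2:1].C[C:4]#[C:2]CO>>CCC(=O)[N:6]1[N:8](C)[CH2:1][C:4](C)=[C:2]1CO`.

As drawn, from left to right, this step is a 1,3-dipolar cycloaddition of an azomethine imine to an alkyne.

What does the azomethine imine bring to these bonds? Its reacting atoms form a chain: N6 is bonded to N8, and N8 is double-bonded to C1. N6 carries the negative formal charge and is bonded to the carbonyl carbon of a propanoyl group. N8 carries the positive formal charge and a methyl group. C1 is a methylene end with two hydrogens.

What does the alkyne bring? Its triple bond joins C4 and C2. C4 bears a methyl group, and C2 bears a hydroxymethyl group.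

What becomes of the bonds already present? C1-N8 drops to a single bond, and C4-C2 drops from a triple to a double bond.

What is the product? It is a five-membered ring of N6, N8, C1, C4 and C2, drawn with no formal charges.

All barriers rest on electronic energies from B3LYP-D3(BJ)/def2-SVP; each barrier stands above the separated molecules; every structure stays as optimised in the gas phase; a solvent model changes the energy alone.

This step's barrier is 5.4 kcal/mol in the gas phase and 6.5 kcal/mol in a conductor-like polarizable continuum model of acetonitrile; that makes a shift of +1.1 kcal/mol.

Across the 187 steps counted in this class, the median shift of the barrier is +3.1 kcal/mol; eight of ten lie between +1.7 kcal/mol and +5.7 kcal/mol; this step belongs to those counted and lies below that span.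

When a further step of the class is taken up, its barrier in the gas phase plus 3.1 kcal/mol stands for the one in the conductor-like model of acetonitrile; the margin on that is 2.6 kcal/mol, the span's greatest distance from the median; what the margin covers is the shift's spread among the counted steps, not a model's error; with 2.6 kcal/mol of margin on 3.1 kcal/mol, eight cases of ten share the sign of the shift, while its size runs from +1.7 kcal/mol to +5.7 kcal/mol.

Carried out on this step, the rule gives 5.4 kcal/mol plus 3.1 kcal/mol, that is 8.5 kcal/mol, and the calculation in the conductor-like model of acetonitrile has 6.5 kcal/mol; the gap, 2.0 kcal/mol, lies inside the margin; with nothing added the gap would be 1.1 kcal/mol: on this step the rule does worse than leaving the barrier as it is; the margin goes by the span's longer side, so a step past the end that lies nearer the median may still be inside it.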